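What barrier do I get for this step if I keep the saddle point and take it to other levels of theory?

Start with the drawing, because everything else hangs on it: `C[CH2:7][OH:8].COC[C:9](c1ccco1)=[O:2]>>C[CH:7]=[O:8].COC[C@@H:9](c1ccco1)[OH:2]`. On the left, C7 carries a methyl group, O8 and H7, and O8 carries H8. In the other molecule, C9 is the carbonyl carbon, double-bonded to O2, and it bears a furan ring and a methoxymethyl group. On the right, the former H7 is bonded to C9 and the former H8 to O2. So H7-C7 and O8-H8 break, while H7-C9 and H8-O2 form. C7-O8 rises to a double bond and C9-O2 drops to a single bond.

As drawn, from left to right, this step is an uncatalysed transfer of two hydrogens from an alcohol to a carbonyl group.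

Two questions are open now. How high is the saddle point, and what does each level give for it? The saddle point and the minima on both sides were optimised at B3LYP-D3(BJ)/def2-SVP, and every other level here is a single point on those geometries.

Here the level is B3LYP-D3(BJ)/def2-SVP in the gas phase, energies are told in electronic energy and a barrier is measured from the separated molecules, save where something else is named. For the geometry's own level, the calculation gives a 21.6 kcal/mol barrier at B3LYP-D3(BJ)/def2-SVP in the gas phase, in electronic energy, above the separated molecules. Beside it stands a 2.9 kcal/mol reaction energy at B3LYP-D3(BJ)/def2-SVP in the gas phase, in electronic energy, between the separate, relaxed molecules of the two sides.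

What part does the dispersion term play in that barrier? At B3LYP-D3(BJ)/def2-SVP, in electronic energy, the D3(BJ) dispersion term lowers the barrier, counted from the separated molecules, by 4.8 kcal/mol. With the term removed, the barrier is a 26.4 kcal/mol barrier at B3LYP/def2-SVP//B3LYP-D3(BJ)/def2-SVP in the gas phase, in electronic energy, above the separated molecules. The two sides of the reaction are then separated by a 2.7 kcal/mol reaction energy at B3LYP/def2-SVP//B3LYP-D3(BJ)/def2-SVP in the gas phase, in electronic energy, between the separate, relaxed molecules of the two sides.

What happens with another basis set under that same name? Here the calculation has a 30.4 kcal/mol barrier at B3LYP/6-31G(d)//B3LYP-D3(BJ)/def2-SVP in the gas phase, in electronic energy, above the separated molecules. Its companion is a 3.8 kcal/mol reaction energy at B3LYP/6-31G(d)//B3LYP-D3(BJ)/def2-SVP in the gas phase, in electronic energy, between the separate, relaxed molecules of the two sides. From B3LYP-D3(BJ)/def2-SVP to B3LYP/6-31G(d)//B3LYP-D3(BJ)/def2-SVP the barrier, counted from the separated molecules, rises by 8.8 kcal/mol; both barriers are in electronic energy in the gas phase.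

Two further levels remain, and they share one basis set. The first of them brings a 28.9 kcal/mol barrier at M06-2X/def2-TZVP//B3LYP-D3(BJ)/def2-SVP in the gas phase, in electronic energy, above the separated molecules. Next to that barrier stands a 1.7 kcal/mol reaction energy at M06-2X/def2-TZVP//B3LYP-D3(BJ)/def2-SVP in the gas phase, in electronic energy, between the separate, relaxed molecules of the two sides. From B3LYP-D3(BJ)/def2-SVP to M06-2X/def2-TZVP//B3LYP-D3(BJ)/def2-SVP the barrier, counted from the separated molecules, rises by 7.3 kcal/mol; both barriers are in electronic energy in the gas phase.

The second brings a 29.6 kcal/mol barrier at ωB97M-V/def2-TZVP//B3LYP-D3(BJ)/def2-SVP in the gas phase, in electronic energy, above the separated molecules. For the two sides it has a 1.1 kcal/mol reaction energy at ωB97M-V/def2-TZVP//B3LYP-D3(BJ)/def2-SVP in the gas phase, in electronic energy, between the separate, relaxed molecules of the two sides. From B3LYP-D3(BJ)/def2-SVP to ωB97M-V/def2-TZVP//B3LYP-D3(BJ)/def2-SVP the barrier, counted from the separated molecules, rises by 8.0 kcal/mol; both barriers are in electronic energy in the gas phase.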